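The forecaster thought first of the small ring that the four reacting atoms would have to make. I keep that thought and read the structures myself.

The reactant is `[H]/N=[C:2](/N)[C:8](=O)[O:6][CH:3]=O`. C2 bears an imine nitrogen and an amino group. C2 is bonded to C8. C8 bears a carbonyl oxygen and is bonded to O6. O6 is bonded to C3, and C3 is a formyl carbon. The products are `O=[C:8]=[O:6]` and `[H]/N=[C:2](/N)[CH:3]=O`. I set the two sides next to each other. C8-C2 breaks. C3-O6 breaks. C2-C3 forms. C8-O6 is drawn single in the reactant and rises to a double bond in the product. The reacting atoms are C2, C8, O6 and C3.

Now the forecaster's reasoning. The forecaster reasoned that a ring of four reacting atoms would give poor overlap, so the barrier should be high. It reasoned that the release of a very stable triatomic product would pull the product side down. The forecaster thought that C2, with its two nitrogens, would be a reasonable migrating group. It thought that C3 would accept the new bond readily. The forecaster judged that the four-centre geometry would limit how much of this help could be used. For the saddle point it expected bond making and bond breaking to be in balance. The new bond should then be stretched well beyond a normal single bond, and the forecaster expected C8-C2 to be stretched to a like extent. From that balance the forecaster concluded that the transition state would be central.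

Bond orders (Wiberg, IAO basis) and IAO charges are ours, at B3LYP-D3(BJ)/def2-SVP on the geometries of the RGD1 data set. The saddle point and the energies are that set's own: electronic energies at B3LYP-D3/TZVP in the gas phase, each side as the set optimised it, each molecule on its own. The set assigned the saddle point to this reaction with a trained classifier, and it reports no path followed from it at a DFT level.

I take the geometry one bond at a time. For the new bond, the optimised saddle point has a C2-C3 distance of 2.00 Å at the transition state. On that distance, the forecast of 2.05 Å for C2-C3 is 0.05 Å longer than the calculated value and counts as a hit. Next the bond that C2 gives up. The same structure shows a C8-C2 distance of 1.91 Å. The forecast of 1.95 Å for C8-C2 is 0.04 Å longer than the calculated value and counts as a hit. The third bond is the one at the formyl carbon, and here I find a C3-O6 distance of 1.83 Å.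

How far has each bond come? In bond order terms, C2-C3 stands at 38% of its change in bond order, and C3-O6 stands at 63% of its change in bond order. For the bond to the carboxyl carbon, C8-C2 stands at 51% of its change in bond order. The fourth side of the ring appears as C8-O6 with a bond order of 1.41. Across the ring, the three forming and breaking bonds have made 51% of their change in bond order on average. As to where the saddle point sits, the blind forecast that the transition state would be central holds: the transition state is central.

Now the energies. The two sides differ by a -15.2 kcal/mol reaction energy. For the back reaction the data set has a reverse barrier of 73.5 kcal/mol above the separate products. In the forward direction the calculation gives a barrier of 58.3 kcal/mol above the reactant. Concerning this height, the blind forecast of 44.0 kcal/mol for the barrier lies 14.3 kcal/mol under the calculated value.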